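Which bonds change when acetamide meets the hydrazone of formaldehyde, and how high is the barrier of that step?

Start from the drawing, `C[C:1](N)=[O:2].NN=[CH2:9]>>C[C:1](N)([OH:2])/[CH:9]=N\N`, and read off what sits on the reacting atoms. C1 is the carbonyl carbon of the amide: it bears a methyl group and an amino group and is double-bonded to O2. C9 is the methylene end of the hydrazone: it bears H9 and a second hydrogen and is double-bonded to a nitrogen, and that nitrogen carries an amino group.

In this step a carbon-carbon bond forms, a hydrogen-oxygen bond forms, a carbon-hydrogen bond breaks and a carbon-oxygen double bond becomes a single bond; the steps of its class, steps that start from two molecules, taken from a public data set and computed anew, all share this pattern of bonds between the same elements. Of a structure only the changing bonds, and which of them have an atom in common, decide on membership; 10 non-hydrogen atoms is the largest member's size.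

Now put the labels on those changes. The two molecules become one through C1-C9, a new bond between the carbonyl carbon and the methylene carbon. H9 changes partners: C9-H9 breaks, and O2-H9 forms in the same step. C1-O2 drops to a single bond. At the saddle point C1, O2, H9 and C9 form a ring of four atoms. New in the product, `C[C:1](N)([OH:2])/[CH:9]=N\N`, are the bond C1-C9 and a hydroxyl group, O2-H9: C1 now bears the methyl group, the amino group, the hydroxyl group and C9, and C9 bears one hydrogen.

The two barriers told here count from the separated molecules; in this class two molecules meet at the saddle point; all at B3LYP-D3(BJ)/def2-SVP, geometries and harmonic frequencies too, as ideal gases at 298.15 K and 1 atm each. A Gibbs free energy of activation adds to the electronic barrier the changes in zero-point energy, thermal enthalpy and, times minus the temperature, entropy. This step's barrier goes from 70.4 kcal/mol in electronic energy to 81.7 kcal/mol in free energy: by +11.3 kcal/mol. +13.2 kcal/mol is the entropy term by itself: where two molecules moved and turned freely, one unit does so at the saddle point, and the rest has become vibration. +9.3 kcal/mol is the median correction over 86 of the class's steps, and +7.4 kcal/mol to +10.7 kcal/mol holds four in five of them; the step told here lies over that range. On a further step of the class add 9.3 kcal/mol to the electronic barrier and keep a margin of 1.9 kcal/mol: that held in at least four of five counted steps. Checked on this step itself: 79.7 kcal/mol from the rule, 81.7 kcal/mol from the calculation, a distance of 2.0 kcal/mol, outside the margin.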